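Let us begin with what the forecaster could see, and what not. It had the two drawn molecules, the list of bonds that change, and the question; it had no energy, no length and no bond order. We put the same drawings on the board. Partner A is `[H]/[N:7]=[O+:5]/[CH-:1]C`, which bears C1, O5 and N7, and partner B is `[H]/N=[CH:6]\C`, which bears C6 and H6. In partner A the carbon C1 carries a formal negative charge and the oxygen O5 a formal positive one, with N7 doubly bonded to O5. In partner B the carbon C6 is the imine carbon, and it bears a methyl group and H6. In the product `[H]/N=[C:6](\C)[NH:7][O:5][CH2:1]C` no formal charge is left. On the way there N7-C6 forms, C1-H6 forms, and C6-H6 breaks.

How did the forecaster reason from that? It pictured the hydrogen passing from C6 to C1 while N7 closes onto C6, all in one event. The forecaster judged the hydrogen migration to be the difficult part. It reasoned that a hydrogen on an imine carbon should be neither acidic nor hydridic in any pronounced way. It thought that N7 should have little lone-pair character to offer, since N7 was thought to be weakened by the cationic oxygen beside it, but that premise is probably mistaken: N7 has a lone pair and shares the negative charge with C1 by resonance. The forecaster argued that a cyclic arrangement with a hydrogen in transit would be geometrically awkward, so it expected a costly climb. It expected a strong driving force, and it concluded that the saddle point should be central. The forecaster pictured C6-H6 as clearly stretched there, and it thought that N7-C6 should still be long, since it assumed that the bond to the imine carbon would trail the motion of the hydrogen.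

Now we turn to the optimised saddle point, and we take the geometry bond by bond. For the bond between nitrogen and the imine carbon the structure has N7-C6 at 1.82 Å at the transition state, against N7-C6 at 1.40 Å at the product end of the path. On this distance, the blind forecast of 2.05 Å for N7-C6 at the transition state is 0.23 Å longer than the calculated value. The bond that has to give up the hydrogen starts with C6-H6 at 1.11 Å at the reactant end of the path, and the saddle point shows C6-H6 at 1.16 Å at the transition state. The forecast of 1.35 Å for C6-H6 is 0.19 Å longer than the calculated value. The hydrogen's new contact is found with C1-H6 at 1.94 Å.

How far has each bond come in electronic terms? A word on the measures we use: the bond orders are of Wiberg's kind, in the IAO basis and the charges are IAO charges, at B3LYP-D3(BJ)/def2-SVP. By that count N7-C6 stands at 48% of its change in bond order at the transition state, while C6-H6 stands at 15% of its change in bond order. For the third bond, C1-H6 stands at 15% of its change in bond order. The forecaster's guess that N7-C6 would trail the motion of the hydrogen does not hold: by this count N7-C6 leads. Averaging is done for us: on average the three forming and breaking bonds stand at 26% of their change in bond order. The motion across the saddle point belongs to a single imaginary frequency of 421i cm-1, and within it N7-C6 makes up 66% of the stretching of the three forming and breaking bonds in the imaginary mode. Where on the path does that place the saddle point? The blind forecast that the transition state would be central does not hold: the saddle point is early.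

What remains on the board is the height of the climb, and for that we need a convention: unless something else is named, an energy here is an electronic energy at M06-2X/def2-TZVP on geometries from B3LYP-D3(BJ)/def2-SVP in the gas phase, and a barrier is counted from the complex of the two partners. The two ends of the path are separated by a reaction energy of -65.6 kcal/mol in electronic energy between the minima at the two ends of the path at M06-2X/def2-TZVP//B3LYP-D3(BJ)/def2-SVP in the gas phase. For the climb itself the calculation gives a barrier in electronic energy above the complex of the two partners at M06-2X/def2-TZVP//B3LYP-D3(BJ)/def2-SVP in the gas phase that comes to 19.6 kcal/mol. In kcal/mol terms, the blind forecast of 30.0 kcal/mol for the barrier in electronic energy above the complex of the two partners at M06-2X/def2-TZVP//B3LYP-D3(BJ)/def2-SVP in the gas phase lies 10.4 kcal/mol over the calculated value.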